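`N#C[C:9](=[CH2:2])[CH-:8][N+:7]#[C:3]c1cccc(Cl)c1`

On the left of the drawing, a cyano group sits on C9 and a meta-chlorophenyl ring sits on C3, with C9 next to the methylene end C2 and C3 next to N7: `N#C[C:9](=[CH2:2])[CH-:8][N+:7]#[C:3]c1cccc(Cl)c1>>N#C[C:9]1=[CH:8][N:7]=[C:3](c2cccc(Cl)c2)[CH2:2]1`. As drawn, from left to right, this step is a 1,5-electrocyclisation of a C-vinyl nitrile ylide. The reactant has a reacting chain of five atoms in the order C2, C9, C8, N7, C3. C2 is a terminal methylene, double-bonded to C9. C8 bears one hydrogen and the formal negative charge, while N7 bears the formal positive charge and is triple-bonded to C3. The step joins the two chain ends: C3-C2 forms. In the same step C9-C2 drops to a single bond, C8-C9 rises to a double bond, and C3-N7 goes from triple to double as drawn. The product is neutral, with a new five-membered ring of C2, C3, N7, C8 and C9, in which C2 is a methylene bonded to both C3 and C9, and the meta-chlorophenyl ring and the cyano group now stand on ring carbons. Geometries from B3LYP-D3(BJ)/def2-SVP; on them electronic energies in the gas phase, barriers from the reactant at its lowest located minimum. At B3LYP/def2-SVP this step's barrier is 12.3 kcal/mol, at B3LYP-D3(BJ)/def2-SVP 10.7 kcal/mol: a move by -1.6 kcal/mol. Its class, 145 steps computed alike, has a median of -1.1 kcal/mol for that change, with eight of ten from -2.5 kcal/mol to -0.3 kcal/mol: this step lies inside that span. The steps scatter around the class's median move, -1.1 kcal/mol, by more than its size, so mind the allowance first; for a next step of this class computed alike, add the class's median to its barrier at B3LYP/def2-SVP and allow 1.4 kcal/mol either way for the barrier at B3LYP-D3(BJ)/def2-SVP: in eight of ten cases or more a counted step stayed within the allowance. Taken as it is, this step's barrier at B3LYP/def2-SVP misses the one at B3LYP-D3(BJ)/def2-SVP by 1.6 kcal/mol; after the median is added the sum, 11.2 kcal/mol, stands 0.5 kcal/mol away, within the allowance. This step belongs to the 145 steps counted.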